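`[CH2:7]=[N+:5]=[N-:8].CC(=O)c1ccc([C:2]#[CH:6])cc1>>CC(=O)c1ccc([C:2]2=[CH:6][CH2:7][N:5]=[N:8]2)cc1`

`[CH2:7]=[N+:5]=[N-:8].Fc1c(F)c(F)c([C:2]#[CH:6])c(F)c1F>>Fc1c(F)c(F)c([C:2]2=[CH:6][CH2:7][N:5]=[N:8]2)c(F)c1F`

One class holds both reactions shown: taken from left to right as drawn, either one is a 1,3-dipolar cycloaddition of a diazo compound to an alkyne.

The single change between the two structures is the group on C2: the 4-acetylphenyl member carries a 4-acetylphenyl group there, and the pentafluorophenyl member carries a pentafluorophenyl group. On the left-hand side of each reaction stand two molecules. One is diazomethane, the chain C7, N5, N8, with a positive formal charge on N5 and a negative one on N8. The other is a terminal alkyne, with C2 and C6 joined by a triple bond and a hydrogen atom on C6. On the right-hand side stands one molecule, with a ring of five atoms, in the sequence C2, C6, C7, N5, N8, and no formal charges. Two bonds form, C7-C6 and N8-C2, and they close that ring. C7-N5 drops to a single bond, and C6-C2, a triple bond on the left-hand side, is a double bond on the right-hand side. Every pair of atoms bonded on the left-hand side is still bonded on the right-hand side. On both sides the changed group sits directly on C2, an atom whose bonds change. Its acetyl group, para to C2, and its five fluorine atoms, one on each remaining carbon of the aryl ring, stand further off.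

The four numbers rest on the structures optimised in the gas phase; a reaction energy is, for both members, the difference between the separate, relaxed molecules of the two sides, left-hand side subtracted from right-hand side; the reaction energies compared are electronic ones, from the single level B3LYP-D3(BJ)/def2-SVP; which member has the lower, that is the more negative, reaction energy is said only for differences above 1.0 kcal/mol.

In the gas phase the reaction energy of the 4-acetylphenyl member is -56.3 kcal/mol and that of the pentafluorophenyl member -54.3 kcal/mol; the difference comes to 2.0 kcal/mol, and the lower value belongs to the 4-acetylphenyl member.

The reaction energies in a conductor-like polarizable continuum model of acetonitrile are -57.6 kcal/mol (the 4-acetylphenyl member) and -56.1 kcal/mol (the pentafluorophenyl member): the 4-acetylphenyl member is lower in reaction energy by 1.5 kcal/mol.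

The pentafluorophenyl member's reaction energy less the 4-acetylphenyl member's equals the energy of an exchange on paper, in which the pentafluorophenyl member's reaction runs forwards and the 4-acetylphenyl member's backwards.

Putting the conductor-like model of acetonitrile in place of the gas phase shifts the 4-acetylphenyl member's reaction energy by -1.3 kcal/mol and the pentafluorophenyl member's by -1.8 kcal/mol; the difference between the two changes by 0.5 kcal/mol, from +2.0 kcal/mol to +1.5 kcal/mol.

The count for this class covers 329 pairs built from 315 reactions: 0.6 kcal/mol is the median size of a difference's change, 1.0 kcal/mol that of a reaction energy's shift; in eight pairs out of ten the change is 1.6 kcal/mol or less; for the 261 pairs that can be ranked in the gas phase, the ranking in the conductor-like model of acetonitrile is the same in 227, reversed in none and too close to call in 34; that count includes this pair.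

Looking ahead to the next pair of this class, the difference in the gas phase is kept as the estimate in the conductor-like model of acetonitrile, with 1.6 kcal/mol either way covering eight cases out of ten; of the 261 ranked pairs the ranking survives in 227; for a single reaction energy the median shift is 1.0 kcal/mol, above the difference's 0.6 kcal/mol yet under two times that; the accuracy of the continuum model is not what these counts test.

This pair: a change of 0.5 kcal/mol in the difference, within the 1.6 kcal/mol that covers eight pairs in ten; the 4-acetylphenyl member stays the lower member, in the gas phase and in the conductor-like model of acetonitrile.

How often such an estimate holds was counted on some computed cases of the class; for further cases it may hold less often.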